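Let us start with the groups on the reacting atoms. In `C[c:9]1[n:3][n:6][cH:2][n:10][n:8]1`, C9 carries a methyl group and C2 carries a hydrogen. C9 is bonded to N3 and N8, and C2 is bonded to N6 and N10. In `CN(C)/[CH:4]=[CH:7]/C=O`, C4 carries the dimethylamino group, C7 carries the formyl group, and C4 and C7 share the double bond. Drawn in full, the step is `C[c:9]1[n:3][n:6][cH:2][n:10][n:8]1.CN(C)/[CH:4]=[CH:7]/C=O>>CN(C)[C@@H:4]1[C@H:2]2[N:6]=[N:3][C@:9](C)([N:8]=[N:10]2)[C@H:7]1C=O`.

As drawn, from left to right, this step is a Diels-Alder reaction of an azine with an alkene.

Two bonds form, C9-C7 and C2-C4, so the carbon with the dimethylamino group ends up tied to the ring carbon with the hydrogen, and the carbon with the formyl group to the ring carbon with the methyl group. In the drawn product, N3-N6 and N8-N10 are double bonds, and C7-C4 has dropped to a single bond.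

What might we say from the drawing alone? The forecaster reasoned, mistakenly, that the dimethylamino group should make C4 the nucleophilic end; in an enamine that end is the far carbon, here C7. It thought that C2 should be the most electrophilic carbon of the ring because it carries only hydrogen. It expected the methyl group to shield C9 and make it less electrophilic. The forecaster concluded that C2-C4 should form ahead of C9-C7. It expected one stage through a single transition state. The forecaster reasoned that the donor-acceptor match should lower the barrier and place the transition state early.

Now we go to the calculation, and we need two conventions on the board. Energies are given in electronic energy at B3LYP-D3(BJ)/def2-SVP in the gas phase, unless something else is named, and a barrier is counted from the complex of the two partners. Also, by bond order is meant the Wiberg bond order in the IAO basis.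

Our eye goes to C9-C7 and C2-C4: at 25% of the stretch of the path in which the bonds change the electronic energy at B3LYP-D3(BJ)/def2-SVP in the gas phase is 17.9 kcal/mol above the complex of the two partners, with C9-C7 at 2.24 Å (bond order 0.20), C2-C4 at 2.57 Å (0.08).

Where does the transition state lie? The transition state lies at 52% of the stretch of the path in which the bonds change.

What do C9-C7 and C2-C4 look like there? At 52% of the stretch of the path in which the bonds change the electronic energy at B3LYP-D3(BJ)/def2-SVP in the gas phase is 25.2 kcal/mol above the complex of the two partners, with C9-C7 at 1.84 Å (bond order 0.59), C2-C4 at 2.37 Å (0.22).

How high is that point? The calculation finds a barrier in electronic energy above the complex of the two partners at ωB97M-V/def2-TZVP//B3LYP-D3(BJ)/def2-SVP in the gas phase that comes to 25.5 kcal/mol. Right beside it we write a barrier in electronic energy above the complex of the two partners at B3LYP-D3(BJ)/def2-SVP in the gas phase that comes to 25.2 kcal/mol. The blind forecast of 11.0 kcal/mol for the barrier in electronic energy above the complex of the two partners at B3LYP-D3(BJ)/def2-SVP in the gas phase was 14.2 kcal/mol too low.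

Do C9-C7 and C2-C4 change together? The blind forecast that C2-C4 would change before C9-C7 along the path does not hold: along the path C9-C7 changes before C2-C4. For each bond on its own, C9-C7 reaches half of its change at 44% of the stretch of the path in which the bonds change, and C2-C4 reaches half of its change at 72% of that stretch. At the saddle point, C9-C7 is further along than C2-C4 at the transition state. As for the shape of the path, the blind forecast that the path would run in one stage holds: along the path the bonds change in one stage. Now the character of the saddle point: the blind forecast that the transition state would be early does not hold: judged by how far the bond changes have come at the transition state, 45% on average (under 40% early, over 60% late), the transition state is central; the per cent of the stretch says where it lies on the way, which is another measure.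

We return to C9-C7 and C2-C4 once more: at 97% of the stretch of the path in which the bonds change the electronic energy at B3LYP-D3(BJ)/def2-SVP in the gas phase is 15.4 kcal/mol above the complex of the two partners, with C9-C7 at 1.59 Å (bond order 0.88), C2-C4 at 1.73 Å (0.77). The point at 97% of that stretch is not the path's end: its energy stands 6.4 kcal/mol above the minimum at the product end of the path. The step carries a reaction energy of 9.0 kcal/mol in electronic energy between the minima at the two ends of the path at B3LYP-D3(BJ)/def2-SVP in the gas phase. With the geometries unchanged, a better level, ωB97M-V/def2-TZVP, gives this step a reaction energy of +0.1 kcal/mol.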